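The bonds that have to be made and broken carry the atom labels of this reaction: `C/[N+:9]([CH2-:8])=[CH:6]\C#N.C[C:1]#[C:2]CO>>C[N:9]1[CH2:8][C:1](C)=[C:2](CO)[C@@H:6]1C#N`. As drawn, from left to right, this step is a 1,3-dipolar cycloaddition of an azomethine ylide to an alkyne. On the left stands the ylide, a chain of the three atoms C8, N9 and C6. C8 is a methylene end with the formal negative charge. N9 bears the formal positive charge and a methyl group, and it is double-bonded to C6, which carries one hydrogen and a cyano group. The other molecule is an alkyne whose triple bond joins C1 and C2; C1 carries a methyl group and C2 a hydroxymethyl group. On the right stands one neutral molecule, a five-membered ring with one nitrogen. Two bonds form, C6-C2 and C8-C1, each linking an end of the ylide to an alkyne carbon. No atom leaves either partner, and no bond breaks. C2-C1, triple in the alkyne, is drawn as the double bond of the ring. The double bond between N9 and C6 in the ylide is drawn as a single bond in the product, where N9 has no formal charge. C8 is a ring methylene between N9 and C1. C6 is a stereocentre bearing hydrogen, the cyano group, N9 and C2, with one configuration drawn. The geometries come from B3LYP-D3(BJ)/def2-SVP and stay the same at both levels; each reaction energy is taken between the separate, relaxed molecules of the two sides; all energies are electronic energies in the gas phase. The reaction energy of this step is -73.9 kcal/mol at B3LYP-D3(BJ)/def2-SVP, -78.1 kcal/mol at ωB97M-V/def2-TZVP, a shift of -4.2 kcal/mol. Among the 482 steps counted for this class, the median shift is -3.8 kcal/mol, with eight of ten between -5.5 kcal/mol and -1.4 kcal/mol; this step, one of those counted, lies inside that span. With a further step of this class in hand, the class's rule gives its reaction energy at ωB97M-V/def2-TZVP as the one at B3LYP-D3(BJ)/def2-SVP less 3.8 kcal/mol, allowing 2.4 kcal/mol, that span's farthest reach from its median; such a margin covers the move from one level to the other and says nothing of the error left at the second. For this step the rule yields -73.9 kcal/mol less 3.8 kcal/mol, that is -77.7 kcal/mol; the value computed at ωB97M-V/def2-TZVP is -78.1 kcal/mol, a gap of 0.4 kcal/mol, inside the margin.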